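Start with the groups on the reacting atoms in the drawing: `COc1cccc([N@@+:1](C)([CH2:7][C:8]#[CH:6])[O-:4])c1>>COc1cccc([N:1](C)[O:4][CH:6]=[C:8]=[CH2:7])c1`. The step drawn here, read from left to right, is a [2,3] shift of propargylamine N-oxides to O-allenyl hydroxylamines. On the left, N1 carries a formal positive charge and four different groups: a methyl group, a benzene ring with a methoxy group meta to N1, the oxygen O4 with a formal negative charge, and the methylene carbon C7. C7 is joined to C8, and C8 is joined by a triple bond to C6, the alkyne end, which bears one hydrogen. The stereocentre at N1 is drawn with a defined configuration. O4 has N1 as its one bonded partner on this side, and C6 has no bond to oxygen. Going across, C6-O4 forms and C7-N1 breaks. On the right, O4 links N1 to C6, N1 holds three groups, and both formal charges are gone. C8-C7 rises to a double bond, and C6-C8 goes from a triple bond to a double bond. C6, C8 and C7 now make up an allene, with C7 as its methylene end and C6 bearing O4 and one hydrogen. A barrier is counted from the reactant at its lowest located minimum; the structures are the gas-phase ones throughout, and a solvent model is laid on them in single-point calculations; all barriers rest on electronic energies from B3LYP-D3(BJ)/def2-SVP. This step has a barrier of 14.5 kcal/mol in a conductor-like polarizable continuum model of acetonitrile and one of 13.7 kcal/mol in the SMD (solvation model based on density) continuum model of acetonitrile: a change of -0.8 kcal/mol. With 36 steps of this class counted, a median shift of -1.1 kcal/mol is found, and a span of -1.7 kcal/mol to -0.8 kcal/mol for eight of ten; this step is one of the counted; it lies at the upper edge of that span. As for a further step of this class, take 1.1 kcal/mol off the value in the conductor-like model of acetonitrile, and the result estimates that step's barrier in the SMD model of acetonitrile, plus or minus 0.6 kcal/mol, the span's greatest distance from the median; what the margin covers is the shift's spread among the counted steps, not a model's error; more than half of the median shift is margin here (0.6 kcal/mol of 1.1 kcal/mol): the direction carries to a further step, the size much less so. Carried out on this step, the rule gives 14.5 kcal/mol less 1.1 kcal/mol, that is 13.4 kcal/mol; the barrier computed in the SMD model of acetonitrile is 13.7 kcal/mol; the two lie 0.3 kcal/mol apart, inside the margin; with nothing taken off the gap would be 0.8 kcal/mol. On the same geometries the more reliable ωB97M-V/def2-TZVP puts this step's gas-phase barrier 9.9 kcal/mol higher than B3LYP-D3(BJ)/def2-SVP does.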